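`CC[N+:8](=[CH2:3])[O-:2].C[C:9]([N+](=O)[O-])=[CH2:4]`

Which bonds have to be made and which broken among C3, C4, C9, O2 and N8 in `CC[N+:8](=[CH2:3])[O-:2].C[C:9]([N+](=O)[O-])=[CH2:4]>>CC[N:8]1[CH2:3][CH2:4][C@@:9](C)([N+](=O)[O-])[O:2]1`?

The step drawn here, read from left to right, is a 1,3-dipolar cycloaddition of a nitrone to an alkene.

Two bonds form: C3-C4 and O2-C9. None breaks. C3-N8 drops to a single bond, and C4-C9 drops to a single bond.

What does each molecule bring to these bonds? The nitrone `[CH2:3]=[N+:8]([O-:2])CC` has C3 as a methylene end, doubly bonded to N8. N8 carries a formal positive charge and an ethyl group, and its third neighbour is O2, which carries a formal negative charge. The alkene `[CH2:4]=[C:9](C)[N+](=O)[O-]` has C4 as its methylene end, doubly bonded to C9, and C9 bears a methyl group and a nitro group.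

Which ends of the two molecules meet? C3 of the nitrone meets C4, the methylene end of the alkene. O2 meets C9, the carbon that bears the two groups. At the transition state the reacting atoms form a ring of five atoms, and this transition state is exo.

What is new in the product? The structure `CC[N:8]1[CH2:3][CH2:4][C@@:9](C)([N+](=O)[O-])[O:2]1` holds a ring of five atoms, closed by the new bonds C3-C4 and O2-C9. C9 now bears O2, C4, the methyl group and the nitro group, and it is drawn as a stereocentre of one configuration. N8 and O2 bear no formal charge, and they stay bonded to each other in the ring. The ethyl group stays on N8, and the nitro group appears as drawn in the alkene.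

The geometries come from B3LYP-D3(BJ)/def2-SVP; the barriers, electronic energies in the gas phase, count from the complex of the two partners.

From the separated molecules this step's barrier at M06-2X/def2-TZVP reads 8.7 kcal/mol; they first bind to a complex 5.9 kcal/mol below them, and from that complex the barriers here are counted.

14.6 kcal/mol at M06-2X/def2-TZVP, 13.8 kcal/mol at ωB97M-V/def2-TZVP: this step's barrier moves by -0.8 kcal/mol between the two.

Among the 386 steps of its class computed alike the median move is -0.7 kcal/mol; between -1.1 kcal/mol and -0.1 kcal/mol lie eight of ten: this step lies inside that span.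

A next step of this class computed alike: its barrier at M06-2X/def2-TZVP plus the class's median, give or take 0.6 kcal/mol, is what to expect at ωB97M-V/def2-TZVP: it held in eight of ten or more of these steps.

For this step the sum is 13.9 kcal/mol and the barrier at ωB97M-V/def2-TZVP 13.8 kcal/mol: 0.1 kcal/mol apart, within the allowance; taken as it is, the barrier at M06-2X/def2-TZVP misses that at ωB97M-V/def2-TZVP by 0.8 kcal/mol; this step is one of the 386 steps counted.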